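`[H]/[N:3]=[C:2](\N)[O:8][CH2:9]O`

The forecaster thought first of a shift of the hydroxymethyl carbon C9 from O8 to N3 over the carbon C2. The drawn structures show what that shift asks for. In the reactant `[H]/[N:3]=[C:2](\N)[O:8][CH2:9]O` the carbon C9 is bonded to O8. In the product `N[C:2]([NH:3][CH2:9]O)=[O:8]` it is bonded to N3. The bond C9-N3 forms and the bond C9-O8 breaks. The reacting atoms C2, N3, C9 and O8 make a ring of four atoms at the transition state.

The forecaster reasoned that C9 would have to hold on to both heteroatoms at once in so small a ring, and it expected this to be costly. Two features were expected to bring the cost down. The forecaster argued that the hydroxyl group on C9 could stabilise positive charge there, so that the migrating fragment might resemble a cation lying over a delocalised anion. It thought that the amino group on C2 would stabilise that anion further, which is probably mistaken, as this group is a π donor and cannot take up the negative charge. The forecaster also reasoned that the product, with its carbonyl group, should be the more stable side. Charge separation without a surrounding medium was expected to remain expensive, and the guessed barrier was placed between these pulls.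

For the geometry the forecaster inferred that both partial bonds to C9 should be long. It expected the breaking bond to be stretched somewhat less than the forming bond would be short of its final length. Both bonds were expected to be much reorganised, and the forecaster judged the transition state to be central.

The saddle point and the energies are the RGD1 data set's: electronic energies at B3LYP-D3/TZVP in the gas phase, each side as the set optimised it. The set assigned the saddle point to this reaction with a trained classifier and reports no path followed from it at a DFT level. Bond orders (Wiberg, IAO basis) and IAO charges are ours, at B3LYP-D3(BJ)/def2-SVP on the set's geometries.

The optimised saddle point has a C9-N3 distance of 2.37 Å at the transition state. On this forming bond, the forecast of 2.10 Å for C9-N3 was 0.27 Å too short. The other bond to C9 shows a C9-O8 distance of 2.16 Å. The forecast of 1.95 Å for C9-O8 was 0.21 Å too short.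

The bond orders at the same geometry comprise a C9-N3 bond order of 0.25 and a C9-O8 bond order of 0.30. Within the backbone of the four-membered ring the calculation finds a C2-O8 bond order of 1.30 and a C2-N3 bond order of 1.51.

Expressed as shares of the change between reactant and product, C9-N3 stands at 24% of its change in bond order, and C9-O8 stands at 67% of its change in bond order. At the transition state, C9-O8 is further along than C9-N3. For the pair, the two forming and breaking bonds have made 46% of their change in bond order on average at the transition state. As to the position of the saddle point, the blind forecast that the transition state would be central holds: this is a central transition state.

The energies come next. Between the two sides the data set has a reaction energy that comes to -18.1 kcal/mol. The back reaction has a reverse barrier above the product that comes to 65.4 kcal/mol. The forward direction has a 47.3 kcal/mol barrier above the reactant. Concerning this height, the blind forecast of 43.0 kcal/mol for the barrier was 4.3 kcal/mol too low.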